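Which bonds have to be broken and made in `O=C(C(F)(F)F)[C@:9]12O[C@H:5]([CH:4]=[CH:2]1)[C:8](C(F)(F)F)=[C:3]2C(F)(F)F>>O=C(C(F)(F)F)[c:9]1o[cH:5][c:8](C(F)(F)F)[c:3]1C(F)(F)F.[CH:2]#[CH:4]`? The step drawn here, read from left to right, is a retro-Diels-Alder loss of an alkyne from a 7-oxanorbornadiene to a furan.

Two bonds break, C9-C2 and C5-C4, and both are single bonds in the reactant. No two atoms that stand apart in the reactant become bonded: what is made, is made on bonds already there. C9-C3 rises to a double bond, and C8-C5 rises to a double bond. C3-C8 drops to a single bond, and the double bond C4-C2 becomes a triple bond.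

What carries these bonds? The reactant `O=C(C(F)(F)F)[C@@:9]12[CH:2]=[CH:4][C@@H:5](O1)[C:8](C(F)(F)F)=[C:3]2C(F)(F)F` is a bicycle with two bridgehead carbons, C9 and C5, joined by three bridges: a single oxygen atom, the pair C2 and C4, and the pair C3 and C8. Each carbon bridge makes a five-membered ring with the oxygen.

What sits on the atoms that react? C9 bears a trifluoroacetyl group, and C5 bears a hydrogen. C2 and C4 bear one hydrogen each, while C3 and C8 bear one trifluoromethyl group each.

How do the two breaking bonds differ as drawn? Both end in the bridge that bears only hydrogens. C9-C2 starts at the bridgehead with the trifluoroacetyl group, and C5-C4 starts at the bridgehead with the hydrogen.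

What comes away, and what remains? C2 and C4 come away as ethyne, `C#C`, each with its hydrogen. The new furan ring, `O=C([c:9]1o[cH:5][c:8](C(F)(F)F)[c:3]1C(F)(F)F)C(F)(F)F`, is made of the oxygen, C9, C3, C8 and C5, and its atoms keep their groups.

Both barriers are electronic energies in the gas phase, counted from the reactant at its lowest located minimum, on geometries from B3LYP-D3(BJ)/def2-SVP. This step's barrier is 33.5 kcal/mol at B3LYP/def2-SVP and 33.6 kcal/mol at B3LYP-D3(BJ)/def2-SVP: it moves by +0.1 kcal/mol. Its class, 153 steps computed alike, has a median of -0.1 kcal/mol for that change, with eight of ten from -0.5 kcal/mol to +0.7 kcal/mol: this step lies inside that span. A small median move, -0.1 kcal/mol: on a next step of this class computed alike allow for 0.8 kcal/mol around the barrier at B3LYP/def2-SVP with the median added: so near the sum came to the barrier at B3LYP-D3(BJ)/def2-SVP in eight of ten or more of these steps. For this step the sum is 33.4 kcal/mol and the barrier at B3LYP-D3(BJ)/def2-SVP 33.6 kcal/mol: 0.2 kcal/mol apart, within the allowance.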